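Which bonds have to be made and broken, atom label by atom label, in `CC(C)C[C:4]([CH2:1][B:8](C)C)=[O:9]>>CC(C)C[C:4](=[CH2:1])[O:9][B:8](C)C`? The step drawn here, read from left to right, is a 1,3-shift of boron from carbon to oxygen in an alpha-boryl ketone. You can answer that question from the drawing: B8-O9 forms and B8-C1 breaks. Now look at the left side. What is it? It is a neutral ketone, with C4 as its carbonyl carbon and O9 as its carbonyl oxygen. C4 carries an isobutyl group and the methylene carbon C1, and C1 carries two hydrogens and the boron atom B8. What else sits on B8? You find two methyl groups, which give boron three bonds to carbon in the reactant. Now the right side. What do you find there? It is a neutral enol derivative: O9 links C4 to B8, and C1 is a methylene end. What has become of the bonds along C1, C4 and O9? C1-C4 rises to a double bond and C4-O9 drops to a single bond. The three partners of B8 are now two methyl carbons and O9. Count the atoms on each side and you find the same set: the two molecules are isomers.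

By reaction energy is meant the difference between the reactant and the product, each at its lowest located minimum; electronic energies in the gas phase are used throughout; the geometries come from B3LYP-D3(BJ)/def2-SVP and stay the same at both levels. The reaction energy of this step is -19.0 kcal/mol at M06-2X/def2-TZVP, -16.7 kcal/mol at ωB97M-V/def2-TZVP: the reaction energy shifts by +2.3 kcal/mol. Within the class, over 68 counted steps, the median shift is +2.8 kcal/mol and eight of ten fall between +2.5 kcal/mol and +3.6 kcal/mol; this step, one of those counted, lies under that span. For a further step in this class, the estimate of the reaction energy at ωB97M-V/def2-TZVP is the value at M06-2X/def2-TZVP plus 2.8 kcal/mol; 0.8 kcal/mol is the margin (how far that span reaches from its median); such a margin covers the move from one level to the other and says nothing of the error left at the second. This step by the rule: -19.0 kcal/mol plus 2.8 kcal/mol comes to -16.2 kcal/mol, where ωB97M-V/def2-TZVP gives -16.7 kcal/mol, a gap of 0.5 kcal/mol, inside the margin; a step beyond the span's end nearer the median can still lie inside the margin, which is the span's longer side.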